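Read from the structures, the reaction `Clc1ccccc1[C@@H:1]([CH:8]=[CH2:2])[O:7][C:5]#[N:6]>>Clc1ccccc1/[CH:1]=[CH:8]/[CH2:2][N:6]=[C:5]=[O:7]` gathers its substituents at one carbon, C1. The step drawn here, read from left to right, is a [3,3]-sigmatropic rearrangement of an allylic cyanate or thiocyanate to an isocyanate or isothiocyanate.

The reactant `[CH2:2]=[CH:8][C@@H:1]([O:7][C:5]#[N:6])c1ccccc1Cl` is an allylic cyanate. C1 is a stereocentre, drawn with one defined configuration, and carries four different groups: a hydrogen atom, a benzene ring, a vinyl group made up of C8 and C2, and the oxygen atom O7. The benzene ring bears a chlorine atom on the ring carbon next to the one bonded to C1; that chlorine is no reacting atom and stays in place. C8 carries one hydrogen atom. C2 is an unsubstituted methylene end. O7 links C1 to C5, and C5 is joined by a triple bond to N6, which has no other neighbour. The allyl part and the cyanate part of the molecule are therefore connected through the single bond between O7 and C1.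

One bond forms and one breaks: N6-C2 forms, joining the terminal nitrogen to the terminal carbon, and O7-C1 breaks. The other four changes are changes of order. C5-O7 rises to a double bond, N6-C5 drops to a double bond, C1-C8 rises to a double bond, and C8-C2 drops to a single bond. At the saddle point the reacting atoms C1, C8, C2, N6, C5 and O7 form a ring of six atoms.

The product `[O:7]=[C:5]=[N:6][CH2:2]/[CH:8]=[CH:1]/c1ccccc1Cl` is an isocyanate. Its C2 now bears N6, its C5 carries double bonds to both N6 and O7, and its new alkene between C1 and C8 is drawn trans, which leaves C1 no stereocentre.

Barriers from the reactant at its lowest located minimum, in electronic energy, in the gas phase, on geometries optimised at B3LYP-D3(BJ)/def2-SVP. 11.4 kcal/mol at B3LYP/def2-SVP, 10.4 kcal/mol at B3LYP-D3(BJ)/def2-SVP: this step's barrier moves by -1.0 kcal/mol between the two. Its class, 165 steps computed alike, has a median of -1.8 kcal/mol for that change, with eight of ten from -2.7 kcal/mol to -0.8 kcal/mol: this step lies inside that span. What to allow for on a next step of this class computed alike: 1.0 kcal/mol around the barrier at B3LYP/def2-SVP with the class's median added, as in eight of ten or more of these steps. For this step too the sum came within the allowance: 9.6 kcal/mol, 0.8 kcal/mol from its barrier at B3LYP-D3(BJ)/def2-SVP.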